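Start with what sits on the reacting atoms in `[cH:5]1[cH:9][n:4][n:7][cH:3][n:1]1.CC[C:8](C(=O)OC)=[CH2:11]>>CC[C@:8]1(C(=O)OC)[C@H:9]2[CH:5]=[N:1][C@H:3]([N:7]=[N:4]2)[CH2:11]1`: on the alkene, C8 carries an ethyl group and a methyl ester, while C11 is a bare methylene end. The step drawn here, read from left to right, is a Diels-Alder reaction of an azine with an alkene. The azine is a six-membered ring of three carbons and three nitrogens, with one hydrogen on each carbon. Its ring runs C5, C9, N4, N7, C3, N1, so C9 has C5 and N4 as neighbours and C3 sits between N7 and N1. The product is a single bicyclic molecule that holds every atom of both partners. Two bonds are new on that side: C9-C8 and C3-C11. Nothing is gone outright, as each pair of atoms bonded on the left stays bonded on the right. The alkene's C8-C11 drops to a single bond, and C8 ends up with four carbon neighbours: C9, C11, the ethyl group and the ester carbon. In the former azine ring, N4-N7 and C5-N1 each rise to a double bond, while C5-C9, C9-N4, N7-C3 and C3-N1 each drop to a single bond. C9 and C3 are now bridgeheads, each keeping its hydrogen, and three bridges of two atoms link them: C5 and N1, N4 and N7, C8 and C11. The two levels differ in how the energy is computed, not in the structures: the geometries are those of B3LYP-D3(BJ)/def2-SVP; the comparison is of electronic energies in the gas phase; by reaction energy is meant the difference between the separate, relaxed molecules of the two sides. For this step the calculation gives a reaction energy of -13.5 kcal/mol at B3LYP-D3(BJ)/def2-SVP and of -17.8 kcal/mol at ωB97M-V/def2-TZVP: the reaction energy shifts by -4.3 kcal/mol. In this class, with 586 steps counted, the median shift is -3.8 kcal/mol and eight of ten fall between -5.1 kcal/mol and -2.7 kcal/mol; this step is among those counted and lies inside that span. For a further step in this class, its reaction energy at B3LYP-D3(BJ)/def2-SVP less 3.8 kcal/mol stands for the one at ωB97M-V/def2-TZVP, usually to within 1.3 kcal/mol, that span's farthest reach from its median; such a margin covers the move from one level to the other and says nothing of the error left at the second. This step by the rule: -13.5 kcal/mol less 3.8 kcal/mol comes to -17.3 kcal/mol, where ωB97M-V/def2-TZVP gives -17.8 kcal/mol, 0.5 kcal/mol away, inside the margin.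

How often such an estimate holds was counted on some computed cases of the class; for further cases it may hold less often.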